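The reaction `N#C[C@@H:1]1[C:9](=O)[CH:8]=[C:3]1c1ccc(C(F)(F)F)cc1>>N#C/[CH:1]=[C:3](/c1ccc(C(F)(F)F)cc1)[CH:8]=[C:9]=O` carries a cyano group on C1, an oxygen on C9 and, on C3, a phenyl ring with a trifluoromethyl group in the para position, while C8 bears a hydrogen.

As drawn, from left to right, this step is an electrocyclic ring opening of a cyclobutenone to a vinylketene.

On the left, C1, C9, C8 and C3 make up a four-membered ring. C9 is a carbonyl carbon, joined to C1 and to C8 by single bonds. C8 and C3 share the one carbon-carbon double bond of that ring. C1 carries a hydrogen beside the cyano group, and it is the one stereocentre of the molecule, with its configuration specified in the drawing. On the right stands an open chain, and the aryl ring is the one ring that remains. The chain ends at C9, which holds the oxygen and C8 by double bonds, the cumulated arrangement of a ketene. The one bond that is gone is C9-C1, the ring bond between the carbonyl carbon and the carbon bearing the cyano group. No new pair of atoms is joined: the bonds of the chain link atoms that are already neighbours in the ring. C3-C1 rises to a double bond, C8-C3 drops to a single bond, and C9-C8 rises to a double bond. C1 is no longer a stereocentre in the product, where it is an alkene carbon bearing its hydrogen and the cyano group. Across C3-C1 the drawing places the cyano group trans to the aryl ring and cis to the arm that ends in the ketene.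

Both levels are run on one set of geometries, from B3LYP-D3(BJ)/def2-SVP; reaction energies are differences between the minima at the two ends of the path; all energies are electronic energies in the gas phase. At B3LYP-D3(BJ)/def2-SVP this step's reaction energy is -5.9 kcal/mol; at B3LYP-D3(BJ)/def2-TZVP it is -7.7 kcal/mol: a shift of -1.8 kcal/mol. Over 127 counted steps of this class, the shift has its median at -1.7 kcal/mol; -2.2 kcal/mol to -1.0 kcal/mol holds eight of ten; this step is among those counted and lies inside that span. With a further step of this class in hand, the reaction energy at B3LYP-D3(BJ)/def2-TZVP is estimated as the one at B3LYP-D3(BJ)/def2-SVP less 1.7 kcal/mol, with a margin of 0.7 kcal/mol (how far that span reaches from its median); the margin is on the shift between the two levels alone, not on how accurate either level is. This step by the rule: -5.9 kcal/mol less 1.7 kcal/mol comes to -7.6 kcal/mol, against -7.7 kcal/mol at B3LYP-D3(BJ)/def2-TZVP; the two values lie 0.1 kcal/mol apart, inside the margin.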